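`C[C:1]1(C)[CH:2]=[C:4](c2cccc([N+](=O)[O-])c2)[CH:6]=[CH:7][S:9]1`

Start with S9-C1, C1-C2, C2-C4, C4-C6, C6-C7 and S9-C7, the bonds to watch in this reaction: `C[C:1]1(C)[CH:2]=[C:4](c2cccc([N+](=O)[O-])c2)[CH:6]=[CH:7][S:9]1>>C[C:1](C)=[CH:2]/[C:4](c1cccc([N+](=O)[O-])c1)=[CH:6]\[CH:7]=[S:9]`. The step drawn here, read from left to right, is a six-electron ring opening of a 2H-thiopyran, in which the bond from sulfur to the saturated ring carbon breaks, to an open-chain thiocarbonyl compound with a cis middle double bond.

On the left stands a ring of six atoms, five carbons and one sulfur. C1 carries two methyl groups and has single bonds to S9 and to C2. C2 carries one hydrogen and is double-bonded to C4. C4 bears the aryl group, a benzene ring with a nitro group meta to the point of attachment, and is joined by a single bond to C6. C6 carries one hydrogen and is double-bonded to C7. C7 also carries one hydrogen and is joined by a single bond to S9, which has no other partner besides C1.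

On the right, the sulfur ring is gone, and the product is an open chain with the aryl group on its middle carbon, C4. S9-C1 breaks, and no bond forms between atoms that were apart in the reactant. C1-C2 rises to a double bond, C4-C6 rises to a double bond, and S9-C7 rises to a double bond. C2-C4 drops to a single bond, and C6-C7 drops to a single bond. Read along the drawn chain from C1 to S9, double and single bonds alternate. C1 is now a chain end with its two methyl groups, and S9 is the other chain end, bound to C7 alone.

Each reaction energy is taken between the reactant and the product, each at its lowest located minimum; the geometries come from B3LYP-D3(BJ)/def2-SVP and stay the same at both levels; electronic energies in the gas phase are used throughout. This step's reaction energy is 13.9 kcal/mol at B3LYP/def2-SVP and 15.1 kcal/mol at B3LYP-D3(BJ)/def2-SVP: a shift of +1.2 kcal/mol. Over 290 counted steps of this class, the median shift is +2.7 kcal/mol, with eight of ten between +1.4 kcal/mol and +4.0 kcal/mol; among those counted, this step lies under that span. For a further step in this class, add 2.7 kcal/mol to its reaction energy at B3LYP/def2-SVP to estimate the one at B3LYP-D3(BJ)/def2-SVP, allowing 1.3 kcal/mol, that span's farthest reach from its median; that margin is on the change of level alone. Applied to this step, the rule turns 13.9 kcal/mol into 16.6 kcal/mol (plus 2.7 kcal/mol); at B3LYP-D3(BJ)/def2-SVP the calculation gives 15.1 kcal/mol; 1.5 kcal/mol apart, outside the margin.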